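`Clc1ccc(/[CH:4]=[S+:5]/[O-:1])cc1.C[C:7]#[CH:6]>>C[C:7]1=[CH:6][C@H:4](c2ccc(Cl)cc2)[S:5][O:1]1`

`Clc1ccc(/[CH:4]=[S+:5]/[O-:1])cc1.N#CC[C:7]#[CH:6]>>N#CC[C:7]1=[CH:6][C@H:4](c2ccc(Cl)cc2)[S:5][O:1]1`

Read from left to right, both reactions drawn here are of one class: each is a 1,3-dipolar cycloaddition of a sulfine (a thiocarbonyl oxide) to an alkyne.

In both the methyl member and the cyanomethyl member the sulfine is the same molecule: a para-chlorophenyl ring on C4, C4 double-bonded to S5, and O1 on S5, with a formal plus charge on S5 and a formal minus charge on O1. The alkyne in both members is terminal: C6 carries a hydrogen, and C7, the inner alkyne carbon, carries the substituent. The bond changes are shared as well. Two bonds form, C4-C6 and O1-C7, so the three atoms C4, S5 and O1 of the sulfine span the two alkyne carbons. C4-S5 drops to a single bond, and the triple bond C6-C7 becomes a double bond. The drawing shows no bond that breaks: the two molecules end up as one.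

The one change between the members sits on C7. The methyl member has a methyl group there; the cyanomethyl member has a cyanomethyl group, a methylene carbon bonded to C7 and bearing a cyano group. C7 is one of the reacting atoms: it takes the new bond O1-C7, and the varied group is attached directly to it. The cyano group stands one carbon away from C7. Each product is a ring of five atoms, O1, S5, C4, C6 and C7, with the double bond C6-C7 inside it, no formal charges on S5 and O1, the para-chlorophenyl ring on C4, now a stereocentre, and the methyl or cyanomethyl group on C7.

The zero of both barriers is the separated molecules; both kinds of energy rest on the geometries computed at B3LYP-D3(BJ)/def2-SVP, and the harmonic frequencies are computed there too; two barriers that lie 1.0 kcal/mol or less apart count as too close to call; every barrier below is computed at B3LYP-D3(BJ)/def2-SVP in the gas phase; a free energy here means 298.15 K and an ideal gas at 1 atm for every molecule; at the saddle point the two molecules move as one: of two molecules' translation and rotation only one molecule's is left, and the free energy counts that loss where the electronic energy does not.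

In electronic energy one finds a barrier of 9.6 kcal/mol for the methyl member and of 7.1 kcal/mol for the cyanomethyl member: the two lie 2.5 kcal/mol apart, and the cyanomethyl member has the lower barrier.

For the methyl member the barrier in free energy is 22.6 kcal/mol, for the cyanomethyl member it is 21.0 kcal/mol: the cyanomethyl member has the lower one, by 1.6 kcal/mol.

The barriers move by +13.0 kcal/mol for the methyl member and by +13.9 kcal/mol for the cyanomethyl member between electronic energy and free energy; the gap between the two, counted as the cyanomethyl member's barrier less the methyl member's, changes from -2.5 kcal/mol to -1.6 kcal/mol, by 0.9 kcal/mol.

Taking the counted pairs of the class together, 562 pairs of 457 reactions, a gap moves by 0.4 kcal/mol in the median where a barrier moves by 13.5 kcal/mol (sizes alone), and by 0.7 kcal/mol or less in eight pairs of ten; among the 276 pairs with a called gap in electronic energy the order is the same in free energy for 221, the other way round for none and too close to call for 55; this pair is among those counted.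

Should a further pair of this class come up, the gap in free energy is usually found within 0.7 kcal/mol of the gap in electronic energy; the barriers themselves move at least twice as far: 13.5 kcal/mol in the median against 0.4 kcal/mol; how true the harmonic treatment is lies outside these numbers.

With 0.9 kcal/mol, the move of this pair's gap lies beyond the 0.7 kcal/mol that eight of ten keep; the pair's order holds: the cyanomethyl member has the lower barrier in electronic energy and in free energy.

How often such an estimate holds was counted on some computed cases of the class; for further cases it may hold less often.

Oxidised sulfur needs a larger basis than def2-SVP. Outside that comparison, on the same geometries, the more reliable ωB97M-V/def2-TZVP gives electronic barriers of 18.3 kcal/mol for the methyl member and 16.3 kcal/mol for the cyanomethyl member.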